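Which bonds break and which others change as drawn in `CC(C)(C)O[C:6]1=[C:8](Cl)[C:5](=[O:1])[C:9](=[O:3])[O:2]1>>CC(C)(C)O[C:6]([C:8](Cl)=[C:5]=[O:1])=[O:2].[C-:9]#[O+:3]`, and what does the calculation give for this step?

On the left, C6 carries a tert-butoxy group and the ring oxygen O2, its neighbour C8 carries a chlorine atom, C5 carries the ketone oxygen O1, and C9, bonded to both C5 and O2, carries the carbonyl oxygen O3. As drawn, from left to right, this step is a loss of carbon monoxide from a furan-2,3-dione to an alpha-oxoketene.

The reactant is a five-membered ring of four carbons and one oxygen, with one carbon-carbon double bond and two adjacent carbonyl groups. Two ring bonds break, O2-C9 and C9-C5, and these are the two that tie C9 into the ring. C9 leaves with O3 as the small product `[C-:9]#[O+:3]`, drawn with a formal negative charge on C9 and a formal positive charge on O3, and C9-O3 rises to a triple bond. No pair of atoms unbonded on the left is bonded on the right. The other product, `CC(C)(C)O[C:6](=[O:2])[C:8](Cl)=[C:5]=[O:1]`, is an open chain. O2-C6 rises to a double bond, which makes C6 the carbonyl carbon of a tert-butyl ester group. C8-C6 drops to a single bond, and C5-C8 rises to a double bond. C5 ends doubly bonded to both C8 and O1, as the ketene carbon of this chain.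

One set of geometries, optimised at B3LYP-D3(BJ)/def2-SVP, serves both levels; reaction energies are differences between the separate, relaxed molecules of the two sides; the energies are electronic, in the gas phase. For this step the calculation gives a reaction energy of 10.8 kcal/mol at B3LYP/def2-SVP and of 13.9 kcal/mol at B3LYP-D3(BJ)/def2-SVP, a shift of +3.1 kcal/mol. Over 350 counted steps of this class, the shift has its median at +3.0 kcal/mol; +2.6 kcal/mol to +3.2 kcal/mol holds eight of ten; among those counted, this step lies inside that span. Given a further step of the class, the estimate of the reaction energy at B3LYP-D3(BJ)/def2-SVP is the value at B3LYP/def2-SVP plus 3.0 kcal/mol, usually to within 0.4 kcal/mol, that span's farthest reach from its median; that margin is on the change of level alone. Worked on this step, 10.8 kcal/mol plus 3.0 kcal/mol makes 13.8 kcal/mol; the calculation at B3LYP-D3(BJ)/def2-SVP has 13.9 kcal/mol, 0.1 kcal/mol away, inside the margin.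

How often such an estimate holds was counted on some computed cases of the class; for further cases it may hold less often.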